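Which bonds have to be made and broken among the labelled atoms of `C[CH:8]([OH:1])[C:6](O)(O)[CH:2]=O>>C[CH:8]=[C:6](O)O.O=[CH:2][OH:1]`? A class here gathers steps in which the same bonds change; in this step a carbon-oxygen bond forms, a carbon-carbon bond breaks, a carbon-oxygen bond breaks and a carbon-carbon single bond becomes a double bond; its fellow members are steps that start from one molecule, from two public data sets, recomputed here. The sorting looks at the changing bonds and at which of them share an atom, at nothing beyond in the molecule; the members hold up to 10 non-hydrogen atoms. What do you start from? You start from one open chain of four carbon atoms. At one end stands a methyl group, bonded to C8. C8 also carries a hydrogen and the hydroxyl group of O1. Its neighbour C6 carries two hydroxyl groups of its own. C2 is the other end of the chain, an aldehyde carbon with its hydrogen and its doubly bonded oxygen. What has to happen to this chain? The C2-O1 bond forms, joining the hydroxyl oxygen of C8 to the aldehyde carbon. C6-C2 breaks, and C8-O1 breaks. C6-C8 rises to a double bond. What are the products? One is formic acid, in which C2 now bears O1 as its hydroxyl group. The other is a three-carbon alkene with the new double bond between C6 and C8, where C6 bears two hydroxyl groups and C8 bears the methyl group and a hydrogen. And at the saddle point? There the reacting atoms O1, C2, C6 and C8 form a ring of four atoms. The two barriers told here count from the minimum at the reactant end of the path; in this class one molecule passes through the saddle point; all at B3LYP-D3(BJ)/def2-SVP in the gas phase, the geometries and harmonic frequencies too. A barrier with zero-point energy is the electronic barrier plus the change in the energy that vibrations retain at absolute zero. This step has an electronic barrier of 54.6 kcal/mol; with zero-point energy it stands at 52.4 kcal/mol: a correction of -2.2 kcal/mol. 325 steps counted for the class: a median correction of -3.1 kcal/mol, four in five between -4.3 kcal/mol and -2.0 kcal/mol; this step's correction lies inside that range. On a further step of the class take 3.1 kcal/mol off the electronic barrier and keep a margin of 1.2 kcal/mol: that held in at least four of five counted steps. What the median correction gives here, 51.5 kcal/mol, misses the computed 52.4 kcal/mol by 0.9 kcal/mol: inside the margin.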